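Notes to self, one step to reason through: `[OH:7][C@H](CSC1=C(C(c2ccccc2C1=O)=O)C)C.CC(C)[C:8]([n+:4]1ccc(N2CCCC2)cc1)=O.[C:2](=O)(C)[O-:3]>>C(C)(C)[C:8](=O)[O:7][C@@H](C)CSC1C(c2c(C(C=1C)=O)cccc2)=O.[OH:3][C:2](=O)C.C1N(CCC1)c1cc[n:4]cc1`.

The forecaster thought that O7 would attack C8 while the acetate would take H7 through O3. It reasoned that N4 would leave C8 as a neutral group. The change drawn is an acyl transfer from an acyl pyridinium ion to an alcohol, with a carboxylate taking the proton. The forecaster was shown the structures, the bonds that change, the method and what was asked, and no number.

On the drawing, O7 is the hydroxyl oxygen of the side chain on sulfur, C8 is the acyl carbon bonded to N4 of the positive ring, and O3 bears the negative charge of the acetate. O7-C8 and H7-O3 form; C8-N4 and O7-H7 break.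

Barrier first. The forecaster expected a tight ion pair in the gas phase, with acetate held against the hydroxyl group and the positive ring. That pairing should make O7 considerably more nucleophilic, with H7 shifted toward O3. The forecaster reasoned that charge separation would stay largely intact at the transition state, so charge creation should not dominate the barrier. The cost was thought to come from bending the carbonyl out of conjugation, from the isopropyl branch at C8 and from the methyl group on the carbon bearing O7. The forecaster judged that donation from the pyrrolidino group would stabilise the cation and make N4 a less eager leaving group, which would raise the barrier somewhat. The forecaster inferred its figure for the barrier from these costs.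

Then the lengths. The forecaster reasoned that the bond from the acyl carbon to nitrogen would be long and weak in the reactant cation, and that C8-N4 would stretch further at the saddle point. The forecaster assumed that O7-C8 would be fairly advanced because H7 would be largely delivered to acetate. It pictured the two partial bonds at similar lengths.

Now the calculation. Both geometries and energies were computed with the neural network potential OrbMol v2. The potential stands in for ωB97M-V/def2-TZVPD. A small network taught on like steps at the potential's target DFT level adjusted the electronic energies and left the geometries unchanged. Counting starts at the minimum at the start of the path, with gas-phase electronic energy; at the reactant end the molecules lie together as a single complex.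

The step has an activation barrier of 7.8 kcal/mol. The blind guess of 13.0 kcal/mol for the barrier lies 5.2 kcal/mol over the calculated value. The step also comes with a reaction energy of -15.7 kcal/mol from start to end of the path, with the products together as one complex. The barrier counts from one conformer and arrangement of the partners, and a lower one is not ruled out.

Next, the proton. The calculation shows O7-H7 at 1.00 Å at the reactant end of the path, against O7-H7 at 1.24 Å at the saddle point. For the acid side it has H7-O3 at 1.17 Å at the transition state, against H7-O3 at 0.98 Å at the path's product end.

The Wiberg bond orders come from GFN2-xTB. Around H7 the optimised structure shows O7-H7 with a bond order of 0.36 in the transition structure and H7-O3 with a bond order of 0.47. At C8 it has O7-C8 with a bond order of 0.37 and C8-N4 with a bond order of 0.81. The acetate part shows C2-O3 with a bond order of 1.31.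

Back to the heavy atoms and their lengths. The bond to the ring nitrogen comes out with C8-N4 at 1.47 Å at the path's reactant end, against C8-N4 at 1.54 Å at the saddle point. The forecast of 1.68 Å for C8-N4 is 0.14 Å longer than the calculated value. The ester bond measures O7-C8 at 1.37 Å at the path's end, against O7-C8 at 1.90 Å in the transition structure. The guess of 1.72 Å for O7-C8 is 0.18 Å shorter than the calculated value. The electronic energies hold no zero-point energy, and a hydrogen moves in this step. At the end of this path the pyridine has left the carbon; a shallow tetrahedral adduct on the way is not ruled out at the reference level.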